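Start with the groups that sit on the reacting atoms in this reaction: `Clc1ccc([NH2+:9][BH3-:5])cc1.C1CC1[N:8]=[CH2:6]>>Clc1ccc([NH:9][BH2:5])cc1.C1CC1[NH:8][CH3:6]`. As drawn, from left to right, this step is a transfer of two hydrogens from an amine borane to an imine. What stands on the left? The amine borane carries a chlorophenyl ring on N9, with the chlorine para to that nitrogen, and N9 also holds H9, one other hydrogen and B5. N9 is drawn with a formal plus charge and B5 with a formal minus charge, and B5 bears three hydrogens, H5 among them. And the imine? You find a cyclopropyl group, a three-membered ring, on N8, while C6 is a methylene end with two hydrogens. Which bonds change? H9 passes from N9 to N8: H9-N9 breaks and H9-N8 forms. H5 passes from B5 to C6: B5-H5 breaks and H5-C6 forms. C6-N8 drops to a single bond. On the right you have two neutral molecules as drawn: in one, N9 has one hydrogen and B5 has two; in the other, N8 bears the former H9, the cyclopropyl group and a methyl group built on C6. A solvent model enters by single points alone, on the geometries optimised in the gas phase; barriers are told in electronic energy, at B3LYP-D3(BJ)/def2-SVP; every barrier is taken from the separated molecules. From the gas phase to a conductor-like polarizable continuum model of acetonitrile this step's barrier goes from 2.1 kcal/mol to 9.6 kcal/mol, and the shift is +7.5 kcal/mol. Looking at all 122 counted steps of this class, a median shift of +9.4 kcal/mol is found, and a span of +6.9 kcal/mol to +11.1 kcal/mol for eight of ten; this step does not belong to those counted and lies within that span. Where a further step of this class comes in, to get the barrier in the conductor-like model of acetonitrile, add 9.4 kcal/mol to the one in the gas phase; the margin on that is 2.5 kcal/mol, the span's greatest distance from the median; the margin tells how well the one medium's barrier can stand in for the other's, nothing on the continuum model's accuracy. This step's barrier by the rule is 2.1 kcal/mol plus 9.4 kcal/mol, which is 11.5 kcal/mol; the barrier computed in the conductor-like model of acetonitrile is 9.6 kcal/mol, and that leaves 1.9 kcal/mol, inside the margin; the barrier in the gas phase, left as it is, lies 7.5 kcal/mol from the value computed in the conductor-like model of acetonitrile. This step's gas-phase barrier is better taken from ωB97M-V/def2-TZVP, which on the same geometries gives 10.2 kcal/mol.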